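Note to self on one swapped group, read off the drawings before anything else. The partner common to both reactions is `C[C:9]#[N+:5][CH2-:6]`: a methyl group on C9, then N5, then the methylene end C6. The other partner is a cyclopentene, and it comes in two forms: `FC(F)(F)[C:8]1=[CH:1]CCC1` for the trifluoromethyl member and `CCO[C:8]1=[CH:1]CCC1` for the ethoxy member. In each, the ring double bond runs between C8 and C1; C1 carries a hydrogen, C8 carries the varied group. The step as drawn, trifluoromethyl version: `C[C:9]#[N+:5][CH2-:6].FC(F)(F)[C:8]1=[CH:1]CCC1>>C[C:9]1=[N:5][CH2:6][C@H:1]2CCC[C@@:8]12C(F)(F)F`. The ethoxy version has the same atoms reacting: `C[C:9]#[N+:5][CH2-:6].CCO[C:8]1=[CH:1]CCC1>>CCO[C@@:8]12CCC[C@@H:1]1[CH2:6][N:5]=[C:9]2C`. Two bonds form, C9-C8 and C6-C1. The product is drawn with a new five-membered ring fused onto the old one.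

So the change sits right on a reacting atom: the group is attached to C8, which gains a bond, and C1, the other ring atom that gains a bond, is its neighbour. Nothing else differs between the two reactions. What I want to know: how high is the barrier in each member? Which new bond answers to the swap at the transition state, and how far has each come? Where does each step end?

Energies need a convention here. What follows is electronic energy at ωB97M-V/def2-TZVP on geometries from B3LYP-D3(BJ)/def2-SVP in the gas phase, with each barrier counted from the separated molecules, wherever nothing else is named. Now the barrier itself. From the trifluoromethyl member to the ethoxy member the barrier in electronic energy above the separated molecules at ωB97M-V/def2-TZVP//B3LYP-D3(BJ)/def2-SVP in the gas phase goes up by 9.4 kcal/mol, from 2.5 kcal/mol to 11.9 kcal/mol.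

Next the two saddle points, one bond at a time. The group stands on C8. The bond to look at next is C9-C8, the one that closes onto that carbon. How long is it in each member? C9-C8 at the transition state of the trifluoromethyl member, 2.47 Å, is longer than that bond at the transition state of the ethoxy member, 2.33 Å. How far has it come in bond order? The bond orders are of Wiberg's kind, in the IAO basis, at B3LYP-D3(BJ)/def2-SVP. The share of its change in bond order that C9-C8 has made at the transition state of the ethoxy member, 26%, is larger than that at the transition state of the trifluoromethyl member, 19%.

Then C6-C1, the bond at the neighbouring ring carbon. The two members are about the same in the C6-C1 distance and the share of its change in bond order that C6-C1 has made, all at the transition state.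

Each member on its own now. C6-C1 at the transition state of the trifluoromethyl member, 2.53 Å, is longer than C9-C8, 2.47 Å. C6-C1 at the transition state of the ethoxy member, 2.55 Å, is longer than C9-C8, 2.33 Å. And which new bond has come further in each? At the transition state of the trifluoromethyl member, C6-C1 and C9-C8 are about equally far along, and C9-C8 and C6-C1 are about equally far along at the transition state of the ethoxy member. Where do the saddle points sit on the path? The transition state is early in both members.

Where does each step end, once both bonds are in place? The reaction energy in electronic energy between the separate, relaxed molecules of the two sides at ωB97M-V/def2-TZVP//B3LYP-D3(BJ)/def2-SVP in the gas phase for the ethoxy member, -75.2 kcal/mol, is higher than that for the trifluoromethyl member, -80.7 kcal/mol.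

A further pair of barriers belongs in these notes. The barrier in electronic energy above the separated molecules at B3LYP-D3(BJ)/def2-SVP in the gas phase for the ethoxy member, 8.2 kcal/mol, is higher than that for the trifluoromethyl member, -1.2 kcal/mol.

Does the barrier go along with the C9-C8 distance at the transition state?

In this pair the lower barrier in electronic energy above the separated molecules at ωB97M-V/def2-TZVP//B3LYP-D3(BJ)/def2-SVP in the gas phase goes with the longer C9-C8 distance at the transition state.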